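`C=CC[N+:9](=[CH2:6])[O-:3].N#C/[CH:1]=[CH:4]\C#N`

Five atoms make up the ring in which the bonds change: C6, N9 and O3 on one side, C1 and C4 on the other. The reaction as drawn is `C=CC[N+:9](=[CH2:6])[O-:3].N#C/[CH:1]=[CH:4]\C#N>>C=CC[N:9]1[CH2:6][C@@H:1](C#N)[C@@H:4](C#N)[O:3]1`. The step drawn here, read from left to right, is a 1,3-dipolar cycloaddition of a nitrone to an alkene.

The nitrone `C=CC[N+:9](=[CH2:6])[O-:3]` holds N9 in the middle of its three-atom unit: N9 has a double bond to the methylene end C6, a single bond to O3 and a further single bond to an allyl group. The alkene `N#C/[CH:1]=[CH:4]\C#N` has a double bond between C1 and C4, with one cyano group on C1, one on C4, and the two cyano groups drawn on the same side of that double bond. The drawn product `C=CC[N:9]1[CH2:6][C@@H:1](C#N)[C@@H:4](C#N)[O:3]1` is a five-membered ring that runs N9, C6, C1, C4, O3 and back to N9. Two new bonds close it, C6-C1 and O3-C4. In the same step C6-N9 drops to a single bond and C1-C4 drops to a single bond. The allyl group keeps its carbon-carbon double bond on both sides of the arrow, and each cyano group stays on its carbon.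

Unless the sentence names something else, read every energy as electronic energy at B3LYP-D3(BJ)/def2-SVP in the gas phase and every barrier as measured from the complex of the two partners. The transition state computed for this step is the exo one; the endo one lies lower in energy. The charges are IAO charges and the bond orders are of Wiberg's kind, in the IAO basis. The atoms to look at are C6 and C1 on one side of the ring, O3 and C4 on the other. 3% of the way along the stretch of the path in which the bonds change, the electronic energy at B3LYP-D3(BJ)/def2-SVP in the gas phase lies 3.8 kcal/mol above the complex of the two partners; C6-C1 measures 2.80 Å (bond order 0.06), O3-C4 measures 2.49 Å (0.08).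

Where does the transition state lie? The transition state lies at 54% of the stretch of the path in which the bonds change. What do C6-C1 and O3-C4 measure there? 54% of the way along the stretch of the path in which the bonds change, the electronic energy at B3LYP-D3(BJ)/def2-SVP in the gas phase lies 13.0 kcal/mol above the complex of the two partners; C6-C1 measures 2.11 Å (bond order 0.44), O3-C4 measures 2.04 Å (0.39). How far have the bond changes come at this saddle point? Judged by how far the bond changes have come at the transition state, 42% on average (under 40% early, over 60% late), the transition state is central; the per cent of the stretch says where it lies on the way, which is another measure. How high is the barrier? The calculation arrives at a barrier of 13.0 kcal/mol above the complex of the two partners, in electronic energy at B3LYP-D3(BJ)/def2-SVP in the gas phase. Beside it stands a barrier of 14.7 kcal/mol above the complex of the two partners, in electronic energy at ωB97M-V/def2-TZVP//B3LYP-D3(BJ)/def2-SVP in the gas phase.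

Along the path the bonds change in one stage. The pairs to look at once more are C6 with C1 and O3 with C4, now near the close of the stretch. 98% of the way along the stretch of the path in which the bonds change, the electronic energy at B3LYP-D3(BJ)/def2-SVP in the gas phase lies 9.8 kcal/mol below the complex of the two partners; C6-C1 measures 1.59 Å (bond order 0.92), O3-C4 measures 1.54 Å (0.88). The path goes on beyond the point at 98% of that stretch: the energy there is still 3.9 kcal/mol above the minimum at the product end of the path. The step has a -13.7 kcal/mol reaction energy between the minima at the two ends of the path, in electronic energy at B3LYP-D3(BJ)/def2-SVP in the gas phase.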